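I begin with the drawing: `C[N:4]=[N+:1]=[N-:3].C[C:6](C)=[CH:7]Oc1ccccc1>>C[N:4]1[N:1]=[N:3][C@@H:7](Oc2ccccc2)[C:6]1(C)C`.

The forecaster reasoned that the phenoxy oxygen on C7 would push electron density through the double bond onto C6. It reasoned that C6 should therefore be the nucleophilic end of the alkene. The forecaster mistook N4, the nitrogen with the methyl group, for the electrophilic end, which in an azide is the terminal nitrogen, N3. To the forecaster, that pairing should give N4-C6 the better orbital match. The forecaster concluded that N4-C6 should be clearly the shorter forming bond at the transition state, and that N3-C7 should stay longer.

I stop and read the drawing again. C6 carries two methyl groups. C7 carries a hydrogen and the phenoxy group. N4 carries a methyl group. Two bonds form, N4-C6 and N3-C7. The product closes a ring of five atoms: N4, N1, N3, C7 and C6.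

The forecaster argued that the methyl groups on C6 and the phenoxy group on C7 would raise the barrier. It reasoned that the oxygen's donation should offset this only in part, because a simple alkyl azide should be a weak electrophile. So the forecaster expected a barrier somewhat above that of an unactivated alkene. The forecaster judged that the transition state should be central, neither early nor late.

I have those expectations noted. Now I go through the calculation, one item at a time.

The step drawn here, read from left to right, is a 1,3-dipolar cycloaddition of an azide to an alkene.

Partner A is `C[N:4]=[N+:1]=[N-:3]`, which bears N1, N3 and N4, and partner B is `C[C:6](C)=[CH:7]Oc1ccccc1`, which bears C6 and C7.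

The path runs in one stage.

I look at the saddle point itself. The optimised structure has a single imaginary frequency of 401i cm-1. I ask how that motion is shared out. Of the stretching of the two forming bonds in the imaginary mode, N4-C6 makes up 42%. Of the stretching of the two forming bonds in the imaginary mode, N3-C7 makes up 58%.

Now the lengths. I need a yardstick for them: the path closes with an N4-C6 distance of 1.47 Å at the product end of the path and an N3-C7 distance of 1.48 Å.

I take the bond to the dimethyl carbon. The saddle point has an N4-C6 distance of 2.18 Å at the transition state. The forecast of 2.10 Å for N4-C6 was 0.08 Å too short, which counts as a hit.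

I take the bond to the phenoxy carbon. Here the saddle point has an N3-C7 distance of 2.16 Å. The forecast of 2.35 Å for N3-C7 was 0.19 Å too long.

I set the two side by side. N4-C6 at the transition state, 2.18 Å, and N3-C7, 2.16 Å, are about the same.

Lengths alone leave me short of a measure of progress, so I need bond orders. Charges are IAO charges and bond orders are Wiberg bond orders in the IAO basis, at B3LYP-D3(BJ)/def2-SVP.

How far have the new bonds come? The saddle point carries an N4-C6 bond order of 0.30 at the transition state and an N3-C7 bond order of 0.34. The bond order of N4-C6 at the transition state, 0.30, and that of N3-C7, 0.34, are about the same. The old bonds stand at an N4-N1 bond order of 1.43 at the transition state, a C6-C7 bond order of 1.45 and an N1-N3 bond order of 2.06.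

I turn those orders into progress. N4-C6 has made 32% of its change in bond order. N3-C7 has made 35% of its change in bond order. On average the two forming bonds stand at 33% of their change in bond order.

The blind forecast that the transition state would be central does not hold: the saddle point is early.

Frontier orbitals come next. I read each partner on its own, then the two gaps. Partner A has the HOMO of partner A at -7.0 eV at B3LYP-D3(BJ)/def2-SVP and the LUMO of partner A at -0.8 eV at B3LYP-D3(BJ)/def2-SVP. Partner B has the HOMO of partner B at -5.9 eV at B3LYP-D3(BJ)/def2-SVP and the LUMO of partner B at -0.3 eV at B3LYP-D3(BJ)/def2-SVP. The gap from the HOMO of partner A to the LUMO of partner B at B3LYP-D3(BJ)/def2-SVP, 6.7 eV, is larger than the gap from the HOMO of partner B to the LUMO of partner A at B3LYP-D3(BJ)/def2-SVP, 5.1 eV.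

Now I can go to energies. Unless something else is named, barriers are counted from the complex of the two partners and given in electronic energy, in the gas phase, at ωB97M-V/def2-TZVP//B3LYP-D3(BJ)/def2-SVP.

What does it cost to bend the two molecules into shape? The electronic distortion energy of partner A at B3LYP-D3(BJ)/def2-SVP in the gas phase, 22.5 kcal/mol, is larger than that of partner B, 10.9 kcal/mol.

And what comes back once they interact? The 22.5 kcal/mol of electronic energy to distort partner A, the 10.9 kcal/mol of electronic energy to distort partner B and the electronic interaction energy of -17.4 kcal/mol between them add up to the barrier of 16.0 kcal/mol in electronic energy above the separated molecules at B3LYP-D3(BJ)/def2-SVP in the gas phase.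

Does the medium move the barrier? I try toluene. The barrier, counted from the separated molecules, moves by 0.6 kcal/mol on the way from the gas phase into the SMD (solvation model based on density) continuum model of toluene, at B3LYP-D3(BJ)/def2-SVP, in electronic energy: the two values count as about the same.

I try acetonitrile as well. The barrier, counted from the separated molecules, rises by 1.3 kcal/mol on the way from the gas phase into a conductor-like polarizable continuum model of acetonitrile, at B3LYP-D3(BJ)/def2-SVP, in electronic energy.

I also want the two ends of the path. The step closes with a -26.0 kcal/mol reaction energy at ωB97M-V/def2-TZVP//B3LYP-D3(BJ)/def2-SVP in the gas phase, in electronic energy, between the minima at the two ends of the path.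

One question remains: how high is the climb from the complex? I go through the methods one at a time. The calculation puts it at a barrier of 26.4 kcal/mol at B3LYP-D3(BJ)/def2-TZVP//B3LYP-D3(BJ)/def2-SVP in the gas phase, in electronic energy, above the complex of the two partners.

Next comes a barrier of 28.9 kcal/mol at ωB97X-D/6-311+G(d,p)//B3LYP-D3(BJ)/def2-SVP in the gas phase, in electronic energy, above the complex of the two partners.

Then I have a barrier of 31.0 kcal/mol at ωB97X-D/def2-TZVP//B3LYP-D3(BJ)/def2-SVP in the gas phase, in electronic energy, above the complex of the two partners.

The list closes with a barrier of 28.7 kcal/mol at ωB97M-V/def2-TZVP//B3LYP-D3(BJ)/def2-SVP in the gas phase, in electronic energy, above the complex of the two partners.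

The blind forecast of 26.0 kcal/mol for the barrier in electronic energy above the complex of the two partners at ωB97M-V/def2-TZVP//B3LYP-D3(BJ)/def2-SVP in the gas phase was 2.7 kcal/mol too low.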